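`CC[S+:7]([CH2:9][CH3:8])[CH-:4]CC(C)C`

The question is what putting a 2-fluorophenyl group in place of the isobutyl group on C4 does to the barrier of this elimination and to its transition state. As drawn, the isobutyl member is `CC[S+:7]([CH2:9][CH3:8])[CH-:4]CC(C)C` and the 2-fluorophenyl member is `CC[S+:7]([CH2:9][CH3:8])[CH-:4]c1ccccc1F`. In both, S7 bears a formal positive charge and is bonded to two ethyl groups, one of them made up of C9 and C8, and to C4, which bears a formal negative charge. The group that varies sits directly on C4, an atom that gains a bond. H8 moves from C8 to C4 in the same step: H8-C4 forms, H8-C8 breaks, C9-S7 breaks and C8-C9 rises to a double bond. Ethylene leaves, and S7 ends as the sulfur of a neutral thioether, `CCSCCC(C)C` in the isobutyl member and `CCSCc1ccccc1F` in the other.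

From these structures the forecaster reasoned that the basicity of C4 would set the barrier. It reasoned that an isobutyl group would leave the negative charge on C4 with nowhere to go but the neighbouring sulfur. Such a reactant should be high in energy and eager to take a proton. The forecaster expected the ring of the 2-fluorophenyl group to spread the charge out of C4, with the ortho fluorine drawing off still more. That stabilisation should be largely lost on the way to the transition state. The forecaster concluded that the isobutyl member would have the lower barrier, and that the gap would come from the stabilisation of the aryl reactant.

Unless the sentence names something else, read every energy as electronic energy at ωB97M-V/def2-TZVP on geometries from B3LYP-D3(BJ)/def2-SVP in the gas phase and every barrier as measured from the reactant at its lowest located minimum. The blind forecast that the isobutyl member would have the lower barrier holds: the barrier in electronic energy above the reactant at its lowest located minimum at ωB97M-V/def2-TZVP//B3LYP-D3(BJ)/def2-SVP in the gas phase for the isobutyl member, 20.3 kcal/mol, is lower than that for the 2-fluorophenyl member, 22.1 kcal/mol. On the size of the difference, the blind forecast of 6.0 kcal/mol for the gap by which the isobutyl member would lie below the other, both barriers taken in electronic energy above the reactant at its lowest located minimum at ωB97M-V/def2-TZVP//B3LYP-D3(BJ)/def2-SVP in the gas phase, came out 4.2 kcal/mol too large. The barrier in electronic energy above the reactant at its lowest located minimum at ωB97M-V/def2-TZVP//B3LYP-D3(BJ)/def2-SVP in the gas phase of the 2-fluorophenyl member lies 1.8 kcal/mol above that of the isobutyl member.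

What do the two transition states look like, bond by bond? The bond orders are of Wiberg's kind, in the IAO basis and the charges are IAO charges, at B3LYP-D3(BJ)/def2-SVP. The varied group stands on C4. The bonds to ask about are H8-C4 and H8-C8, the two that carry H8 across. The two members are about the same in the share of its change in bond order that H8-C4 has made, the share of its change in bond order that H8-C8 has made, the charge on H8 and the charge on C8, all at the transition state. The bond left to examine is C9-S7. In the calculation, C9-S7 has made 51% of its change in bond order at the transition state of the isobutyl member, while C9-S7 has made 56% of its change in bond order at the transition state of the 2-fluorophenyl member. Within each member the bonds can be set against one another. At the transition state of the isobutyl member, H8-C8 and H8-C4 are about equally far along, and at the transition state of the isobutyl member, C9-S7 is further along than H8-C4. H8-C8 and H8-C4 are about equally far along at the transition state of the 2-fluorophenyl member, and C9-S7 is further along than H8-C4 at the transition state of the 2-fluorophenyl member. The transition state is early in both members.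

The charges on the reacting atoms come next, beginning at C4, the atom that holds the varied group. The charge on C4 at the transition state of the isobutyl member, -0.46 e, is more negative than that at the transition state of the 2-fluorophenyl member, -0.42 e. At C9, the carbon that parts from S7, the charge on C9 at the transition state of the isobutyl member, -0.34 e, is more negative than that at the transition state of the 2-fluorophenyl member, -0.31 e. For the finished step, the reaction energy in electronic energy between the separate, relaxed molecules of the two sides at ωB97M-V/def2-TZVP//B3LYP-D3(BJ)/def2-SVP in the gas phase for the isobutyl member, -25.9 kcal/mol, is lower than that for the 2-fluorophenyl member, -20.8 kcal/mol. The barrier in electronic energy above the reactant at its lowest located minimum at B3LYP-D3(BJ)/def2-SVP in the gas phase for the isobutyl member, 10.9 kcal/mol, is lower than that for the 2-fluorophenyl member, 12.5 kcal/mol. One atom remains, S7, which gives up C9 in this step. At S7, the charge on S7 at the transition state of the isobutyl member, 0.43 e, is more positive than that at the transition state of the 2-fluorophenyl member, 0.38 e. Does the barrier in this pair go along with the charge on S7?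

In this pair the lower barrier in electronic energy above the reactant at its lowest located minimum at ωB97M-V/def2-TZVP//B3LYP-D3(BJ)/def2-SVP in the gas phase goes with the more positive charge on S7 at the transition state.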